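On first seeing the two structures, the forecaster thought of a hydrogen molecule laid flat across an amide bond, four atoms trading partners in one go. The drawn reaction is `C=C[NH:4][C:5](C)=O.[H][H]>>C[CH:5]=O.C=C[NH2:4]`. C5 is the carbonyl carbon and carries a methyl group; N4 carries a vinyl group and one hydrogen. Ha goes to C5 and Hb goes to N4. Two bonds form, C5-Ha and N4-Hb, and two bonds break, Ha-Hb and C5-N4. The products are an aldehyde, `CC=O`, and a vinyl amine, `C=CN`.

The forecaster reasoned that a step of this kind should be very costly. It argued that the hydrogen molecule has neither a lone pair nor an empty orbital within easy reach to engage the polar bond. A ring of four reacting atoms would, it thought, leave the orbitals overlapping poorly at the corners. The forecaster expected the neighbouring groups to give no real help. It reasoned that the sharing of the nitrogen lone pair with the carbonyl group would be given up as the amide bond stretches, and that this should add to the cost. The vinyl group was thought to compete for the same lone pair, and the forecaster judged that its net effect would be small. The methyl group, it thought, would slightly disfavour negative charge on the carbon that takes up the hydride-like hydrogen. As for the balance of the reaction, the forecaster expected a somewhat unfavourable trade of a strong bond between the two hydrogens and a stabilised amide bond for an aldehyde carbon-hydrogen bond and an amine nitrogen-hydrogen bond. From that it concluded that the transition state should lie near the middle of the path. The bond between the two hydrogens would then be clearly stretched, and the new bond to carbon was expected to be still well beyond its finished length.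

Now to the calculation, and names to begin with: partner A is `[H][H]`, which bears Hb and Ha, and partner B is `C=C[NH:4][C:5](C)=O`, which bears N4 and C5. The reacting atoms form a ring of four atoms at the saddle point, and the path has a single stage.

Geometry is the natural place to start. The hydrogen molecule begins with Ha-Hb at 0.76 Å at the reactant end of the path, and the optimised saddle point has Ha-Hb at 1.08 Å at the transition state. The forecast of 1.05 Å for Ha-Hb was 0.03 Å too short, which counts as a hit. The bond to the carbonyl carbon comes next: the same structure shows C5-Ha at 1.58 Å, against C5-Ha at 1.12 Å at the product end of the path. The blind forecast of 1.45 Å for C5-Ha at the transition state was 0.13 Å too short, which counts as a hit. The other two sides of the ring complete the picture. The amide bond goes from C5-N4 at 1.38 Å at the reactant end of the path to C5-N4 at 1.68 Å at the transition state, and on the nitrogen side the saddle point has N4-Hb at 1.27 Å.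

What does bending each partner into that shape cost? A convention is needed before any energy: unless something else is named, an energy here is an electronic energy at M06-2X/def2-TZVP on geometries from B3LYP-D3(BJ)/def2-SVP in the gas phase, and a barrier is counted from the complex of the two partners. Stretching the hydrogen molecule takes 22.6 kcal/mol of electronic energy to distort partner A into its transition-state shape at B3LYP-D3(BJ)/def2-SVP in the gas phase. The amide needs 31.9 kcal/mol of electronic energy to distort partner B into its transition-state shape at B3LYP-D3(BJ)/def2-SVP in the gas phase. Between the two bent pieces the analysis finds an electronic interaction energy of 12.2 kcal/mol between the two distorted partners at the transition state at B3LYP-D3(BJ)/def2-SVP in the gas phase.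

The climb itself can be counted from two starting points. Counted from the free molecules, the calculation gives a barrier of 66.8 kcal/mol in electronic energy above the separated molecules at B3LYP-D3(BJ)/def2-SVP in the gas phase. Counted from the complex, the result is a barrier of 73.2 kcal/mol in electronic energy above the complex of the two partners at M06-2X/def2-TZVP//B3LYP-D3(BJ)/def2-SVP in the gas phase. The blind forecast of 75.0 kcal/mol for the barrier in electronic energy above the complex of the two partners at M06-2X/def2-TZVP//B3LYP-D3(BJ)/def2-SVP in the gas phase was 1.8 kcal/mol too high, which counts as a hit.

Across the whole step the computed balance is a reaction energy of 3.2 kcal/mol in electronic energy between the minima at the two ends of the path at M06-2X/def2-TZVP//B3LYP-D3(BJ)/def2-SVP in the gas phase.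

That leaves the question of where on the path the saddle point sits. A note on method belongs here: the charges are IAO charges and the bond orders are of Wiberg's kind, in the IAO basis, at B3LYP-D3(BJ)/def2-SVP. For the bond in the hydrogen molecule, Ha-Hb stands at 67% of its change in bond order at the transition state, while for the new bond to carbon, C5-Ha stands at 40% of its change in bond order. For the two bonds at nitrogen, N4-Hb stands at 48% of its change in bond order, and C5-N4 stands at 43% of its change in bond order. Over the ring as a whole, on average the four forming and breaking bonds stand at 49% of their change in bond order. The blind forecast that the transition state would be central holds: the saddle point is central.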